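Let us start at the board with the first reaction as drawn, `C[C:4]1=[C:3](C)[CH2:16]1.O=[C:14]=[O:8]>>C[C:4]1([C:14](=O)[OH:8])[C:3](C)=[CH:16]1`, and write the second reaction beside it, `[H]/[N:5]=[N:9]/[CH:11]=[CH2:15].N/[CH:6]=[N:13]/O>>N[CH:6]1[NH:5][N:9]2[CH2:15][CH:11]2[N:13]1O`.

Setting the dimethylcyclopropene that takes up carbon dioxide beside the vinyl diazene that closes two rings onto a hydroxy amidine, which of the two has the higher barrier in electronic energy, which in free energy, and how does the gap between them differ from the one kind to the other?

We begin with the hydrocarbon of the first reaction. It is a dimethylcyclopropene: a three-membered ring of C4, C3 and C16. C4 and C3 each carry a methyl group and share the ring double bond, and C16 is the ring methylene, with H16 as one of its two hydrogens. Its partner is carbon dioxide, with C14 at the centre and O8 as one of its two oxygens.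

Now we follow the atoms. C4-C14 forms, a new carbon-carbon bond from the ring to the carbon of carbon dioxide. O8-H16 forms and C16-H16 breaks, so H16 ends on oxygen. Three other bonds change order: C4-C3 drops to a single bond, C3-C16 rises to a double bond, and C14-O8 drops to a single bond. On the right we find a ring of the same size, with its double bond now between C3 and C16. C4 has become a saturated carbon holding its methyl group, its two ring bonds and a carboxylic acid group, built from C14, O8 and the other oxygen. The acid hydrogen on the right is H16, the atom that sat on C16 on the left. C16 keeps one hydrogen, and C3 keeps its methyl group.

The second reaction starts from open chains. Its diazene has a double bond between N5 and N9, a hydrogen on N5 and a vinyl group on N9, with C11 as the vinyl carbon attached to N9 and C15 as the methylene end. In the hydroxy amidine, C6 bears an amino group and a hydrogen and is double-bonded to N13, which bears the hydroxy group.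

Here N13-C11, C15-N9 and C6-N5 are the three bonds that form. C11-C15, N9-N5 and C6-N13 each drop to a single bond. The vinyl group is used at both its carbons: C11 takes N13 and C15 takes N9. The diazene is used at both its nitrogens: N5 takes C6, and N9 takes C15. On the right stands a five-membered ring of three nitrogens and two carbons. Reading around it, we pass from the amidine carbon C6 to the diazene nitrogens N5 and N9, on to the vinyl carbon C11, and back through N13 to C6. Fused to it through N9 and C11 is a three-membered ring of N9, C15 and C11. C6 still has its amino group, N13 its hydroxy group and N5 its hydrogen, and the double bonds of the left side are all gone.

Side by side, each drawing has a three-membered ring in it: the first reaction carries one through from the left, and the second reaction builds one on the right. Each drawing counts eight heavy atoms and carries no formal charge. The heavy atoms of the first reaction are carbon and oxygen; those of the second reaction are nitrogen, carbon and oxygen. In the first reaction a hydrogen passes from carbon to oxygen; in the second reaction the hydrogens stay where they are drawn, and the new bonds all join heavy atoms.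

One or more of the bonds that form or break in the first reaction end at a hydrogen atom, in the second reaction none does; both start from two molecules and end as one; the two are paired because their electronic barriers lie within 5.0 kcal/mol, their heavy atoms within three, they share no molecule and are not of one class.

The level is ωB97M-V/def2-TZVP on geometries from B3LYP-D3(BJ)/def2-SVP in the gas phase throughout; each barrier is counted from the separated molecules. Temperature 298.15 K; zero-point and thermal terms from a frequency calculation at B3LYP-D3(BJ)/def2-SVP.

The barrier of the first reaction, kind by kind, in kcal/mol: 38.5 (electronic energy), 37.1 (with zero-point energy), 36.2 (enthalpy), 47.2 (free energy, harmonic, 1 atm), 45.5 (free energy, low modes after Grimme, 1 M).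

From electronic energy to free energy, the second reaction's barrier in kcal/mol reads 42.3 (electronic energy), 43.8 (zero-point energy added), 42.4 (enthalpy), 57.1 (free energy, harmonic, 1 atm), 55.2 (free energy, low modes after Grimme, 1 M).

From 1 atm to 1 M both free-energy barriers fall by 1.9 kcal/mol at 298.15 K (RT ln 24.46): in each reaction two molecules become one saddle point. What is left of the last step once the standard state is set aside, +0.2 in the first reaction and 0.0 kcal/mol in the second, is the low modes' treatment after Grimme.

The second reaction's barrier is the higher in both: by 3.8 kcal/mol in electronic energy and by 9.7 kcal/mol in free energy (low modes after Grimme, 1 M), a gap wider by 5.9 kcal/mol. Zero-point energy gives -2.9, the step to enthalpy +0.5, the step to free energy -3.7 and the last step +0.2 kcal/mol to the first reaction's barrier less the second's; a plus raises the first reaction's barrier against the second's. Of the four steps the step to free energy moves the gap most; among pairs of this kind (a hydrogen at the changing bonds in one reaction alone; both from two molecules to one) chosen as this one is, computed alike, in which one step leads at all, it is that step in 42 of every 100. From enthalpy to free energy (harmonic, 1 atm) the second reaction's barrier shifts by +14.7 and the first reaction's by +11.0 kcal/mol; 3.7 kcal/mol lies between the two steps, and the higher one is the second reaction's. Of the first reaction's step of +11.0 kcal/mol from enthalpy to free energy (harmonic, 1 atm), translation gives +10.6, rotation +2.7, the vibrations -2.3 kcal/mol. Of the second reaction's step of +14.7 kcal/mol from enthalpy to free energy (harmonic, 1 atm), translation gives +10.7, rotation +5.6, the vibrations -1.6 kcal/mol. The gap between the two steps comes from the motion of whole molecules (translation and rotation), 3.0 kcal/mol, and, the same way, from the vibrations, 0.7 kcal/mol; the larger of the two differences comes from the motion of whole molecules in 82 of 100 pairs of this kind in which this step leads. As in 67 of 100 pairs of this kind, the reaction with a hydrogen among the atoms whose bonds form or break has the lower zero-point step; this share is counted over all pairs of the kind, and asks only which zero-point step is the lower.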